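`[H]/N=C(\[C:9](N)=[C:4](O)O)[NH2:1]`

One bond has to be made: C4-N1 forms, and with it a ring closes. One bond gives way in part: C4-C9, drawn double in the reactant, drops to a single bond. Nothing is broken outright.

The reactant is `[H]/N=C(\[C:9](N)=[C:4](O)O)[NH2:1]`. C9 carries an amino group and is joined to C4, which bears two hydroxyl groups. C9 is also joined to the imine carbon, and that carbon holds the amino nitrogen N1. So N1 and C4 are linked through two atoms, and the new bond closes a ring of four atoms as drawn.

The product is `[H]/N=C1\[C-:9](N)[C:4](O)(O)[NH2+:1]1`. Here N1 is drawn with a positive formal charge and C9 with a negative formal charge, and C4 carries both hydroxyl groups beside its ring neighbours N1 and C9. The whole change reads `[H]/N=C(\[C:9](N)=[C:4](O)O)[NH2:1]>>[H]/N=C1\[C-:9](N)[C:4](O)(O)[NH2+:1]1`.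

What is open? How high is the climb, where on the path does the transition state lie, and how far has C4-N1 come at each place along the way?

Two conventions are needed for the walk along the path. For the bonds, the charges are IAO charges and the bond orders are of Wiberg's kind, in the IAO basis. For the heights, energies are given in electronic energy at B3LYP-D3(BJ)/def2-SVP in the gas phase, unless something else is named, and a barrier is counted from the minimum at the reactant end of the path.

Is there any resting place between the two ends? In the calculation, the path runs in one stage.

Now look at the middle of the stretch, at the distance between the amino nitrogen and the carbon with the two hydroxyl groups. The computed path shows that at 50% of the stretch of the path in which the bonds change the electronic energy at B3LYP-D3(BJ)/def2-SVP in the gas phase is 50.9 kcal/mol above the minimum at the reactant end of the path, with C4-N1 at 2.16 Å (bond order 0.25).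

At what place has the new bond reached the midpoint of its change? According to the bond orders, C4-N1 is half changed at 65% of the stretch of the path in which the bonds change.

Where is the top? The search for the saddle point finds that the transition state lies at 71% of that stretch. As a verdict on its position, judged by how far the bond changes have come, the transition state is central. The reacting atoms form a ring of four atoms there.

How high is that top? The path's own level gives a barrier of 52.7 kcal/mol in electronic energy above the minimum at the reactant end of the path at B3LYP-D3(BJ)/def2-SVP in the gas phase. A second energy on the same geometries gives a barrier of 49.4 kcal/mol in electronic energy above the minimum at the reactant end of the path at ωB97M-V/def2-TZVP//B3LYP-D3(BJ)/def2-SVP in the gas phase.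

What remains is the product end of the stretch. The thing to look at there is again the contact of N1 with C4, and the height at which the closed ring stands. The calculation finds that at 100% of the stretch of the path in which the bonds change the electronic energy at B3LYP-D3(BJ)/def2-SVP in the gas phase is 50.7 kcal/mol above the minimum at the reactant end of the path, with C4-N1 at 1.64 Å (bond order 0.72).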